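Let us start with what the forecaster has on the board and what it lacks. It has the drawn reactant `N=C=CCCN`, the two drawn products `C=CN` and `C#CN`, and the list of bonds that change. It has no energy, no length and no optimised geometry. We put the labels on, `N[CH2:1][CH2:9][CH:8]=[C:4]=[NH:3]>>N[CH:1]=[CH2:9].[NH2:3][C:4]#[CH:8]`, and read the drawing. H1 sits on C1, the carbon that also carries the amino group. C1 is joined to C9, C9 to C8, C8 to C4, and C4 to the terminal nitrogen N3. N3-H1 forms, C1-H1 breaks, and C9-C8 breaks. C1-C9 rises to a double bond, C8-C4 rises to a triple bond, and C4-N3 drops to a single bond. The reacting atoms H1, C1, C9, C8, C4 and N3 make up a ring of six atoms at the transition state.

Now the reasoning from the drawing alone. The forecaster reasoned that the amino group on C1 would loosen the bond to H1 and support the double bond developing next to it, so it expected some relief for the barrier. It thought that N3 would take up the hydrogen readily. Against that, the forecaster judged the alkyne-type product to be costly, and it expected this cost to keep the barrier in the range of thermal fragmentations that cleave a carbon-carbon single bond through a ring. For the hydrogen, one would expect a position roughly midway between C1 and N3, with both of its bonds partial. The forecaster concluded that the transition state would be central.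

We turn to the calculation, and we begin with geometry. For the hydrogen's new partner, the optimised saddle point shows an N3-H1 distance of 1.06 Å at the transition state, and the product end of the path has an N3-H1 distance of 1.03 Å at the product end of the path. The blind forecast of 1.30 Å for N3-H1 at the transition state came out 0.24 Å too long. On the side that the hydrogen leaves, we start from a C1-H1 distance of 1.11 Å at the reactant end of the path and arrive at a C1-H1 distance of 1.97 Å at the transition state. As for that length, the forecast of 1.38 Å for C1-H1 came out 0.59 Å too short. The carbon-carbon bond goes from a C9-C8 distance of 1.52 Å at the reactant end of the path to a C9-C8 distance of 1.91 Å at the transition state.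

What moves at the saddle point? The structure has a single imaginary frequency of 460i cm-1, and of the stretching of the three forming and breaking bonds in the imaginary mode, C9-C8 makes up 86%.

For the height we need a convention: what follows is electronic energy at ωB97M-V/def2-TZVP on geometries from B3LYP-D3(BJ)/def2-SVP in the gas phase wherever nothing else is named, with each barrier counted from the minimum at the reactant end of the path. On the height of the saddle point, keeping the structures of the saddle point and of the minima on both sides as B3LYP-D3(BJ)/def2-SVP gave them, the barrier in electronic energy above the minimum at the reactant end of the path in the gas phase is 58.5 kcal/mol at B3LYP-D3(BJ)/def2-SVP, 65.2 kcal/mol at M06-2X/def2-TZVP and 66.6 kcal/mol at ωB97M-V/def2-TZVP. Concerning the barrier, the blind forecast of 45.0 kcal/mol for the barrier in electronic energy above the minimum at the reactant end of the path at ωB97M-V/def2-TZVP//B3LYP-D3(BJ)/def2-SVP in the gas phase came out 21.6 kcal/mol too low.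

The remaining question is where along the path the saddle point stands. A word on definitions: bond orders are Wiberg bond orders in the IAO basis and charges are IAO charges, at B3LYP-D3(BJ)/def2-SVP. Bond by bond, N3-H1 has covered 93% of the way to its product bond order at the transition state, and C1-H1 has covered 89% of the way to its product bond order. For the skeleton, C9-C8 has covered 48% of the way to its product bond order. Over all three, the three forming and breaking bonds have made 77% of their change in bond order on average. On the position, the blind forecast that the transition state would be central does not hold: the transition state is late.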